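Two reactions stand side by side, the cyclopropyl member `CC(C)(C1CC1)[C:8]#[CH:5].C1CO[BH:2]O1>>CC(C)(C1CC1)[C:8](=[CH2:5])[B:2]1OCCO1` and the trifluoromethyl member `CC(C)(C(F)(F)F)[C:8]#[CH:5].C1CO[BH:2]O1>>CC(C)(C(F)(F)F)[C:8](=[CH2:5])[B:2]1OCCO1`. The pair shown is made of two reactions of a single class: each time, from left to right as drawn, a hydroboration of an alkyne by a free monomeric borane, boron and hydrogen adding to one side over four centres.

On the left-hand side of each reaction stand two molecules. One is the same in both: a five-membered ring of one boron, two oxygen and two carbon atoms. Its boron is B2, and it bears the hydrogen H2. The other molecule is a terminal alkyne, with C5 at the end of the triple bond and C8 as its inner carbon; C8 is joined to a quaternary carbon that carries two methyl groups. The right-hand side of each reaction holds a single molecule, an alkene with the boron ring on C8 and a methylene end at C5. It has two bonds that the left-hand side lacks, C8-B2 and C5-H2. The B2-H2 bond is gone, and C8-C5, a triple bond on the left, is a double bond on the right. The one group that is changed is the third substituent on the quaternary carbon: a cyclopropyl group in the cyclopropyl member, a trifluoromethyl group in the trifluoromethyl member. Between this group and C8 stands the quaternary carbon, on both sides of each reaction.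

Both reaction energies are defined alike: the difference between the separate, relaxed molecules of the two sides, with the left-hand side subtracted; neither the kind of energy nor the level changes: each number is an electronic reaction energy at B3LYP-D3(BJ)/def2-SVP; lower means further towards the negative; at 1.0 kcal/mol or less apart, two reaction energies are too close to call; the structures of reactants and products were optimised once, in the gas phase, and both media use them. The reaction energies in the gas phase are -49.1 kcal/mol (the cyclopropyl member) and -52.3 kcal/mol (the trifluoromethyl member); the difference comes to 3.2 kcal/mol, and the lower value belongs to the trifluoromethyl member. In a conductor-like polarizable continuum model of toluene the cyclopropyl member shows a reaction energy of -47.7 kcal/mol, the trifluoromethyl member one of -50.7 kcal/mol, so that the trifluoromethyl member lies 3.0 kcal/mol lower. Subtracting the cyclopropyl member's reaction energy from the trifluoromethyl member's gives the energy of a formal exchange: the trifluoromethyl member's reaction forwards, the cyclopropyl member's backwards. Putting the conductor-like model of toluene in place of the gas phase shifts the cyclopropyl member's reaction energy by +1.4 kcal/mol and the trifluoromethyl member's by +1.6 kcal/mol; with its sign, the difference is -3.2 kcal/mol before and -3.0 kcal/mol after the change, 0.2 kcal/mol apart. For this class the count runs over 90 pairs, which draw on 68 reactions: by size, reaction energies shift by 1.1 kcal/mol in the median and differences change by 0.2 kcal/mol; eight in ten differences change by no more than 0.3 kcal/mol; for the 57 pairs that can be ranked in the gas phase, the ranking in the conductor-like model of toluene is the same in 56, reversed in none and too close to call in 1; this pair is one of the pairs counted for the class. On a further pair from this class, the difference in the conductor-like model of toluene can be put equal to the one in the gas phase, a rule that is off by 0.3 kcal/mol or less eight times out of ten; the lower member stays the lower in 56 of 57 pairs that can be ranked; for a single reaction energy the median shift is 1.1 kcal/mol: at least twice a difference's 0.2 kcal/mol; whether the continuum model is right in itself, these counts do not say. Held against that rule, this pair's difference changes by 0.2 kcal/mol, within the rule's 0.3 kcal/mol; and the trifluoromethyl member keeps the lower reaction energy from the gas phase to the conductor-like model of toluene.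

How often such an estimate holds was counted on some computed cases of the class; for further cases it may hold less often.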